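`CC[C:7]([CH:9]=[CH2:8])=[CH2:6].N#C/[CH:4]=[CH:5]/Cl`

Let us start with the bonds. Two new bonds are needed: C8-C5 forms and C6-C4 forms. Inside the diene, C8-C9 drops to a single bond, C7-C6 drops to a single bond, and C9-C7 rises to a double bond. In the other molecule, C5-C4 drops to a single bond.

We write the diene `[CH2:8]=[CH:9][C:7](=[CH2:6])CC` on the left; it carries an ethyl group on C7. Beside it we write `N#C/[CH:4]=[CH:5]/Cl`, with the cyano group on C4 and the chlorine on C5. The whole change is `CC[C:7]([CH:9]=[CH2:8])=[CH2:6].N#C/[CH:4]=[CH:5]/Cl>>CC[C:7]1=[CH:9][CH2:8][C@H:5](Cl)[C@@H:4](C#N)[CH2:6]1`. In the product `CC[C:7]1=[CH:9][CH2:8][C@H:5](Cl)[C@@H:4](C#N)[CH2:6]1` the chlorine-bearing carbon is joined to C8, and the cyano-bearing carbon is joined to C6, the methylene next to the ethyl-bearing C7. At the saddle point the reacting atoms form a ring of six atoms, and the approach is exo.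

The saddle point and the minima on both sides are optimised at B3LYP-D3(BJ)/def2-SVP; each further level is a single point on those geometries. What do we want to know? How high is the barrier at the geometry's own level? What does each of the other levels make of it, and of the reaction energy?

A convention before any number goes on the board: energies are given in electronic energy at B3LYP-D3(BJ)/def2-SVP in the gas phase, unless something else is named, and a barrier is counted from the separated molecules. For the climb, the calculation finds a barrier in electronic energy above the separated molecules at B3LYP-D3(BJ)/def2-SVP in the gas phase that comes to 12.5 kcal/mol. On the far side of it we have a -49.0 kcal/mol reaction energy in electronic energy between the separate, relaxed molecules of the two sides at B3LYP-D3(BJ)/def2-SVP in the gas phase.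

Now we go through the other names in turn, beginning with those nearest in name to the geometry's own level. With the other small basis set we get a barrier in electronic energy above the separated molecules at B3LYP-D3(BJ)/6-31G(d)//B3LYP-D3(BJ)/def2-SVP in the gas phase that comes to 12.0 kcal/mol. Set against our starting value, in electronic energy in the gas phase, the change from B3LYP-D3(BJ)/def2-SVP to B3LYP-D3(BJ)/6-31G(d)//B3LYP-D3(BJ)/def2-SVP moves the barrier, counted from the separated molecules, by 0.5 kcal/mol, which counts as about the same. The reaction energy here is a -49.4 kcal/mol reaction energy in electronic energy between the separate, relaxed molecules of the two sides at B3LYP-D3(BJ)/6-31G(d)//B3LYP-D3(BJ)/def2-SVP in the gas phase.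

Next on the board is the same small basis set with the plain name, and it yields a barrier in electronic energy above the separated molecules at B3LYP/6-31G(d)//B3LYP-D3(BJ)/def2-SVP in the gas phase that comes to 22.8 kcal/mol. Here in electronic energy in the gas phase, the change from B3LYP-D3(BJ)/def2-SVP to B3LYP/6-31G(d)//B3LYP-D3(BJ)/def2-SVP raises the barrier, counted from the separated molecules, by 10.3 kcal/mol. Its companion is a -40.4 kcal/mol reaction energy in electronic energy between the separate, relaxed molecules of the two sides at B3LYP/6-31G(d)//B3LYP-D3(BJ)/def2-SVP in the gas phase.

Then the triple-zeta name, for which we write a barrier in electronic energy above the separated molecules at B3LYP-D3(BJ)/def2-TZVP//B3LYP-D3(BJ)/def2-SVP in the gas phase that comes to 16.2 kcal/mol. As for the difference, in electronic energy in the gas phase, the change from B3LYP-D3(BJ)/def2-SVP to B3LYP-D3(BJ)/def2-TZVP//B3LYP-D3(BJ)/def2-SVP raises the barrier, counted from the separated molecules, by 3.6 kcal/mol. Alongside stands a -41.8 kcal/mol reaction energy in electronic energy between the separate, relaxed molecules of the two sides at B3LYP-D3(BJ)/def2-TZVP//B3LYP-D3(BJ)/def2-SVP in the gas phase.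

Two names remain. For one of them we note a barrier in electronic energy above the separated molecules at ωB97X-D/def2-SVP//B3LYP-D3(BJ)/def2-SVP in the gas phase that comes to 17.2 kcal/mol, and in electronic energy in the gas phase, the change from B3LYP-D3(BJ)/def2-SVP to ωB97X-D/def2-SVP//B3LYP-D3(BJ)/def2-SVP raises the barrier, counted from the separated molecules, by 4.7 kcal/mol. For the other we note a barrier in electronic energy above the separated molecules at ωB97X-D/6-311+G(d,p)//B3LYP-D3(BJ)/def2-SVP in the gas phase that comes to 18.5 kcal/mol, and in electronic energy in the gas phase, the change from B3LYP-D3(BJ)/def2-SVP to ωB97X-D/6-311+G(d,p)//B3LYP-D3(BJ)/def2-SVP raises the barrier, counted from the separated molecules, by 6.0 kcal/mol.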